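Right, structures only for now. The azide `N#Cc1ccc([N:8]=[N+:1]=[N-:2])cc1` is a chain of three nitrogens, N8, N1 and N2. N8 sits on a benzene ring, and a cyano group stands para to it on that ring. N2 is the open end of the chain and carries no group at all. The partner is `[CH2:5]=[CH:7]C(N)=O`. Its double bond joins C7 and C5. C7 carries the primary amide group. C5 is a bare methylene end.

Now the product, `N#Cc1ccc(N2C[C@@H](C(N)=O)N=N2)cc1`. I read the whole change from the labels: `N#Cc1ccc([N:8]=[N+:1]=[N-:2])cc1.NC(=O)[CH:7]=[CH2:5]>>N#Cc1ccc([N:8]2[N:1]=[N:2][C@H:7](C(N)=O)[CH2:5]2)cc1`. N8 is bonded to C5, and N2 is bonded to C7. The product holds a ring of five atoms: N8, N1, N2, C7 and C5. So the aryl group ends up on the nitrogen next to the methylene carbon, and the amide group ends up on the carbon next to the open-end nitrogen.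

I list the changes. N8-C5 forms. N2-C7 forms. N8-N1 drops to a single bond. C5-C7 drops to a single bond.

That leaves me with questions. Where on the path does the transition state lie? How high is it? Do the two new bonds change together or one after the other? Does anything stop on the way?

I fix my terms now. Unless something else is named, an energy here is an electronic energy at B3LYP-D3(BJ)/def2-SVP in the gas phase, and a barrier is counted from the complex of the two partners. Also, by bond order is meant the Wiberg bond order in the IAO basis.

I start at the reactant end. My eyes go to the two pairs of atoms that have to end up bonded, N8 with C5 and N2 with C7. 2% into the stretch of the path in which the bonds change, the electronic energy at B3LYP-D3(BJ)/def2-SVP in the gas phase stands at 10.5 kcal/mol above the complex of the two partners; N8-C5 is 2.50 Å long (bond order 0.07), N2-C7 is 2.72 Å long (0.04).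

Next I go to the top of the climb. Where does it sit? The transition state comes at 45% of the stretch of the path in which the bonds change. I want a word for that position as well. Judged by how far the bond changes have come, the transition state is early.

Now the height. The calculation gives an 18.7 kcal/mol barrier in electronic energy above the complex of the two partners at B3LYP-D3(BJ)/def2-SVP in the gas phase. The same saddle point carries a 22.5 kcal/mol barrier in electronic energy above the complex of the two partners at ωB97M-V/def2-TZVP//B3LYP-D3(BJ)/def2-SVP in the gas phase.

I turn to the two new bonds and compare them at that saddle point. N8-C5 and N2-C7 are about equally far along at the transition state. I also want each bond's own place on the path. N8-C5 is half changed at 56% of the stretch of the path in which the bonds change, and N2-C7 is half changed at 58% of that stretch.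

One question remains open: is there a stop anywhere between the two ends? The path runs in one stage.

I finish at the product end of the stretch, with the same two atom pairs to read once more.
97% into the stretch of the path in which the bonds change, the electronic energy at B3LYP-D3(BJ)/def2-SVP in the gas phase stands at 12.6 kcal/mol below the complex of the two partners; N8-C5 is 1.57 Å long (bond order 0.91), N2-C7 is 1.61 Å long (0.90).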